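In `[H]/[C-:5]=[N+:8](\N)C=O` the reacting carbon C5 carries a formal negative charge, one hydrogen and a double bond to N8. N8 carries the formal positive charge, an amino group and a formyl group. The partner is methane, `[CH4:6]`, whose carbon C6 holds H6. In the product `N[N:8](C=O)[CH2:5][CH3:6]` C5 is bonded to both C6 and the former H6, and N8 is drawn neutral.

The bookkeeping can be read from these drawings. C6-H6 breaks. C5-H6 forms and C5-C6 forms, and both new bonds end on the same carbon. C5-N8 drops to a single bond. At the saddle point C5, C6 and H6 make up a three-membered ring of reacting atoms, and C5-N8 lies outside that ring.

The saddle point and the minima on both sides were optimised at B3LYP-D3(BJ)/def2-SVP in the gas phase; the other levels enter as single points on those geometries. What remains open is a matter of numbers. How high is the barrier of this insertion at the level of the geometries? What do the other two levels give for it, and by how much does each differ from the geometry's own level?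

On conventions, energies are given in electronic energy at B3LYP-D3(BJ)/def2-SVP in the gas phase, unless something else is named, and a barrier is counted from the separated molecules. For the height itself, on the geometries optimised at B3LYP-D3(BJ)/def2-SVP, the saddle point's and those of the minima on both sides, the barrier in electronic energy above the separated molecules in the gas phase comes to 16.4 kcal/mol at B3LYP-D3(BJ)/def2-SVP, 21.6 kcal/mol at M06-2X/def2-TZVP and 22.5 kcal/mol at ωB97M-V/def2-TZVP.

The differences are then taken in the same order of levels. Set against B3LYP-D3(BJ)/def2-SVP, M06-2X/def2-TZVP//B3LYP-D3(BJ)/def2-SVP raises the barrier, counted from the separated molecules, by 5.2 kcal/mol, both in electronic energy in the gas phase. Set against B3LYP-D3(BJ)/def2-SVP, ωB97M-V/def2-TZVP//B3LYP-D3(BJ)/def2-SVP raises the barrier, counted from the separated molecules, by 6.1 kcal/mol, both in electronic energy in the gas phase.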